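All four paths start from the same two molecules. One is `C=CC[N+:6](=[CH2:3])[O-:7]`, where C3, N6 and O7 are the atoms of the dipole. The other is `CS(=O)(=O)[C:4](C)=[CH2:8]`, whose double bond joins C4, the carbon that carries a methyl and a methylsulfonyl group, to the methylene end C8.

What can differ between the paths? The dipole offers two ends, C3 and O7, the alkene offers two ends, C4 and C8, and there are two ways of pairing them. One pairing is drawn in `C=CC[N+:6](=[CH2:3])[O-:7].CS(=O)(=O)[C:4](C)=[CH2:8]>>C=CC[N:6]1[CH2:3][C@@:4](C)(S(C)(=O)=O)[CH2:8][O:7]1`: C3-C4 forms, O7-C8 forms, and the substituted carbon ends up bonded to carbon. The other pairing is drawn in `C=CC[N+:6](=[CH2:3])[O-:7].CS(=O)(=O)[C:4](C)=[CH2:8]>>C=CC[N:6]1[CH2:3][CH2:8][C@:4](C)(S(C)(=O)=O)[O:7]1`: C3-C8 forms, O7-C4 forms, and the substituted carbon ends up bonded to oxygen. Either way two bonds form, a ring of five atoms closes, C4-C8 drops to a single bond and C3-N6 drops to a single bond.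

Each pairing comes in an endo and an exo form, named with the methylsulfonyl group as reference group. That gives four names: endo substituted carbon at carbon, exo substituted carbon at oxygen, endo substituted carbon at oxygen and exo substituted carbon at carbon. The two products of one pairing have the same connections and are drawn as mirror images, as `C=CCN1C[C@@](C)(S(C)(=O)=O)CO1` and `C=CCN1C[C@](C)(S(C)(=O)=O)CO1` show for the carbon pairing, but the configuration drawn at C4 is arbitrary: each path gives both enantiomers.

Three things are open. What do the new bonds look like at each transition state? What barrier does each path have? Does anything at the end of the paths go with those barriers?

Begin with the geometry, where a transition state can be inspected bond by bond. On the endo substituted carbon at carbon path, the optimised structure has 2.20 Å for C3-C4 and 1.95 Å for O7-C8 at the transition state of the endo substituted carbon at carbon path. A length tells where the atoms stand; how far each bond has changed is a question for bond orders, and the bond orders are of Wiberg's kind, in the IAO basis, at B3LYP-D3(BJ)/def2-SVP. On that measure, C3-C4 stands at 38% of its change in bond order at the transition state of the endo substituted carbon at carbon path, and O7-C8 stands at 46% of its change in bond order.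

What does the exo form of the other pairing look like? There the new bonds are C3-C8 and O7-C4, and the structure shows 2.09 Å for C3-C8 and 2.17 Å for O7-C4 at the transition state of the exo substituted carbon at oxygen path. In bond order, C3-C8 stands at 45% of its change in bond order, and O7-C4 stands at 32% of its change in bond order. The endo form of that pairing makes the same two new bonds, and its transition state has 2.09 Å for C3-C8 and 2.19 Å for O7-C4 at the transition state of the endo substituted carbon at oxygen path. Here C3-C8 stands at 44% of its change in bond order, and O7-C4 stands at 30% of its change in bond order. The exo form of the carbon pairing again has C3-C4 and O7-C8 as its new bonds, and its transition state shows 2.19 Å for C3-C4 and 1.98 Å for O7-C8 at the transition state of the exo substituted carbon at carbon path. By bond order, C3-C4 stands at 40% of its change in bond order, and O7-C8 stands at 44% of its change in bond order.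

Now to energy: what barrier belongs to each of these four structures? Here the level is ωB97M-V/def2-TZVP//B3LYP-D3(BJ)/def2-SVP in the gas phase, energies are told in electronic energy and a barrier is measured from the separated molecules, save where something else is named. In rising order of the barrier in electronic energy above the separated molecules at ωB97M-V/def2-TZVP//B3LYP-D3(BJ)/def2-SVP in the gas phase: the endo substituted carbon at carbon path, 3.5 kcal/mol; the endo substituted carbon at oxygen path, 5.0 kcal/mol; the exo substituted carbon at carbon path, 7.8 kcal/mol, and the exo substituted carbon at oxygen path, 8.4 kcal/mol, about the same.

What separates the two endo paths of the two pairings? The barrier in electronic energy above the separated molecules at ωB97M-V/def2-TZVP//B3LYP-D3(BJ)/def2-SVP in the gas phase of the endo substituted carbon at oxygen path lies 1.5 kcal/mol above that of the endo substituted carbon at carbon path. On that comparison, the endo substituted carbon at carbon path is favoured over the endo substituted carbon at oxygen path, of the paths computed. And what separates endo from exo within one pairing? For the carbon pairing, the barrier in electronic energy above the separated molecules at ωB97M-V/def2-TZVP//B3LYP-D3(BJ)/def2-SVP in the gas phase of the exo substituted carbon at carbon path lies 4.3 kcal/mol above that of the endo substituted carbon at carbon path. Across all four, the calculation has a range of 4.9 kcal/mol between the lowest and the highest value of the barrier in electronic energy above the separated molecules at ωB97M-V/def2-TZVP//B3LYP-D3(BJ)/def2-SVP in the gas phase in the series.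

Each pairing also ends in its own ring, and each ring has its own energy. In rising order of the reaction energy in electronic energy between the separate, relaxed molecules of the two sides at ωB97M-V/def2-TZVP//B3LYP-D3(BJ)/def2-SVP in the gas phase: the endo substituted carbon at oxygen path, -39.4 kcal/mol, and the exo substituted carbon at oxygen path, -39.4 kcal/mol, about the same; the endo substituted carbon at carbon path, -35.9 kcal/mol, and the exo substituted carbon at carbon path, -35.9 kcal/mol, about the same. Does the reaction energy go along with the barrier here? Among the four paths, in two of the three pairs that differ in both, the lower barrier in electronic energy above the separated molecules at ωB97M-V/def2-TZVP//B3LYP-D3(BJ)/def2-SVP in the gas phase goes with the higher reaction energy between the separate, relaxed molecules of the two sides, in the other one with the lower: the two do not go one way together; in two further pairs the barrier differs though the reaction energy does not.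

Now the place of each transition state on its path. For the oxygen pairing, the transition state of the endo substituted carbon at oxygen path is early, and the transition state of the exo substituted carbon at oxygen path is early. For the carbon pairing, the transition state of the endo substituted carbon at carbon path is central, and the transition state of the exo substituted carbon at carbon path is central. And how do the two new bonds of that exo form stand against each other? At the transition state of the exo substituted carbon at carbon path, O7-C8 and C3-C4 are about equally far along.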